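`C[N+:4](=[CH2:7])[C-:9](c1ccco1)[CH:8]=[C:2](C)[CH3:5]`

I start with the one position that varies: the group on C9. Four groups are tried there: 2-furyl, ethyl, 3-pyridyl and isopropyl. I take the 2-furyl member as my drawing: `C[N+:4](=[CH2:7])[C-:9](c1ccco1)[CH:8]=[C:2](C)[CH3:5]>>C[N:4]([CH3:7])/[C:9](c1ccco1)=[CH:8]\[C:2](C)=[CH2:5]`. Without labels, its reactant is `C=[N+](C)[C-](C=C(C)C)c1ccco1` and its product is `C=C(C)/C=C(/c1ccco1)N(C)C`.

Now I read the drawing. C2 carries two methyl groups, and C5 is one of them. H5 sits on C5. The chain runs C5, C2, C8, C9, N4, C7. N4 has a formal plus charge and C9 a formal minus charge. C7 is a methylene end, double-bonded to N4. In the product, the former H5 sits on C7. So H5-C7 forms and H5-C5 breaks: one bond forms, one breaks, and nothing else is cut. The drawn bonds between them shift as well. C5-C2 rises to a double bond. C2-C8 drops to a single bond. C8-C9 rises to a double bond. N4-C7 drops to a single bond. Both formal charges are gone in the product, and C7 is now a methyl group on N4. All four members make this same change.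

What differs? Only the group on C9. C9 neither gives up H5 nor takes it. C9 lies two bonds from C7 and three bonds from C5. I sort the groups as drawn, and they fall into two pairs. One pair has a ring on C9. The 2-furyl group is a five-membered ring with one oxygen, bonded through the carbon next to that oxygen. The 3-pyridyl group is a six-membered ring with one nitrogen, bonded through a carbon one atom removed from that nitrogen; its reactant is `[CH2:7]=[N+:4](C)[C-:9]([CH:8]=[C:2](C)[CH3:5])c1cccnc1`. The other pair has an open chain on C9. The ethyl reactant is `C=[N+](C)[C-](C=C(C)C)CC`, and the isopropyl reactant is `C=[N+](C)[C-](C=C(C)C)C(C)C`. The ethyl group is bonded through a carbon with one methyl group, the isopropyl group through a carbon with two.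

Two questions are open. How high is the barrier for each member? And which other quantity changes from member to member along with it?

I need energies now. Here the level is ωB97M-V/def2-TZVP//B3LYP-D3(BJ)/def2-SVP in the gas phase, energies are told in electronic energy and a barrier is measured from the reactant at its lowest located minimum, save where something else is named. I pair a ring member with an open-chain member. Set side by side, the barrier in electronic energy above the reactant at its lowest located minimum at ωB97M-V/def2-TZVP//B3LYP-D3(BJ)/def2-SVP in the gas phase for the 2-furyl member, 9.9 kcal/mol, is higher than that for the ethyl member, 8.2 kcal/mol. The other two make the second pair: the barrier in electronic energy above the reactant at its lowest located minimum at ωB97M-V/def2-TZVP//B3LYP-D3(BJ)/def2-SVP in the gas phase for the 3-pyridyl member, 9.7 kcal/mol, and that for the isopropyl member, 8.9 kcal/mol, are about the same. Across the series the calculation finds a range of 1.7 kcal/mol between the lowest and the highest value of the barrier in electronic energy above the reactant at its lowest located minimum at ωB97M-V/def2-TZVP//B3LYP-D3(BJ)/def2-SVP in the gas phase in the series.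

I take one quantity at a time. The energy of the whole step comes next. How does the reaction energy run over the four groups? In rising order of the reaction energy in electronic energy between the reactant and the product, each at its lowest located minimum at ωB97M-V/def2-TZVP//B3LYP-D3(BJ)/def2-SVP in the gas phase: the ethyl member, -25.0 kcal/mol, and the isopropyl member, -24.9 kcal/mol, about the same; the 3-pyridyl member, -23.2 kcal/mol; the 2-furyl member, -21.6 kcal/mol.

Now I turn to the moment when H5 is between the two carbons. I want bond progress and charges here, and I fix the terms for them. Charges are IAO charges and bond orders are Wiberg bond orders in the IAO basis, at B3LYP-D3(BJ)/def2-SVP. Where on the path does the transition state stand? The transition state is early in all four members.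

Next, the two distances to H5. The optimised structures have H5-C7 at 1.49 Å and H5-C5 at 1.30 Å at the transition state of the 2-furyl member. Beside it stands H5-C7 at 1.50 Å and H5-C5 at 1.29 Å at the transition state of the 3-pyridyl member. For the open-chain pair I read H5-C7 at 1.53 Å and H5-C5 at 1.28 Å at the transition state of the ethyl member. Then comes H5-C7 at 1.53 Å and H5-C5 at 1.27 Å at the transition state of the isopropyl member.

Does one of the two bonds run ahead of the other? H5-C5 and H5-C7 are about equally far along at the transition state of the 2-furyl member, and at the transition state of the 3-pyridyl member, H5-C5 and H5-C7 are about equally far along. The open-chain pair gets the same question. At the transition state of the ethyl member, H5-C5 and H5-C7 are about equally far along, and H5-C5 and H5-C7 are about equally far along at the transition state of the isopropyl member.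

One quantity is left. C7 is the carbon that takes H5, two bonds from C9. What charge does it carry at that point? In rising order of the charge on C7 at the transition state: the ethyl member, -0.32 e, and the isopropyl member, -0.32 e, about the same; the 2-furyl member, -0.29 e, and the 3-pyridyl member, -0.29 e, about the same.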